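`CC(=O)[C:6]#[N+:2][O-:7].CCOC(=O)[C:8]#[CH:4]`

Read off the drawing, an acetyl group sits on C6 and an ethyl ester group on C8, while C4 carries a single hydrogen: `CC(=O)[C:6]#[N+:2][O-:7].CCOC(=O)[C:8]#[CH:4]>>CCOC(=O)[c:8]1[o:7][n:2][c:6](C(C)=O)[cH:4]1`. As drawn, from left to right, this step is a 1,3-dipolar cycloaddition of a nitrile oxide to an alkyne.

In the nitrile oxide, C6 is triply bonded to N2, and N2 carries O7; the formal positive charge stands on N2 and the formal negative charge on O7. The carbonyl carbon of the acetyl group is bonded directly to C6, and that carbonyl carbon also bears a methyl group. In the alkyne, C8 and C4 are joined by a triple bond, and C4 is the terminal carbon. The carbonyl carbon of the ester group is bonded directly to C8. The ethyl group stands on the other oxygen of the ester.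

Two bonds form in this step, and each joins one molecule to the other. C6-C4 is the new carbon-carbon bond: it links the acetyl-bearing carbon of the nitrile oxide to the hydrogen-bearing carbon of the alkyne. O7-C8 is the new carbon-oxygen bond: it links the oxygen of the nitrile oxide to the ester-bearing carbon of the alkyne. No bond breaks as drawn. The atoms of N2-O7, C6-N2 and C4-C8 stay bonded from left to right. C6-N2 and C4-C8 are drawn as triple bonds in the reactants and as ring bonds in the product, and N2-O7 belongs to the same ring. In the product, C8, O7, N2, C6 and C4 lie in one ring, in that order, with C4 bonded back to C8. The substituents stay on the atoms that carried them: the acetyl group on C6, the ester group on C8 and the hydrogen on C4.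

The drawing gives connectivity and formal charges; how far each bond has changed at any point on the path lies beyond it. At the saddle point the reacting atoms C6, C4, C8, O7 and N2 form a ring of five atoms. The calculation followed the path from that saddle point down to both ends.

How far a bond has come means the share that it has made of its change in Wiberg bond order between the path's two ends; energies are electronic, at B3LYP-D3(BJ)/def2-SVP, in the gas phase, counted from the complex of the two partners. 10.6 kcal/mol up to the saddle point, -80.1 kcal/mol from end to end of the path. At the saddle point C6-C4 measures 2.12 Å (bond order 0.28) and O7-C8 measures 2.65 Å (bond order 0.12). The 118 steps of its class, computed alike, have a median of 18% for how far the two forming bonds have come at the saddle point, and eight of ten lie between 16% and 20%; here it is 16% on the mean: this step lies at the lower edge of that span, within a point of its end. Up to a reaction energy of -76.2 kcal/mol, their median, these steps make up the more downhill half, with saddle points at a median of 17%; the other half at 19%: in this class the bonds have come less far at the saddle points of the more downhill steps; this step is of the more downhill half. Three classes computed alike, in the order of their median reaction energies, each with that median and with the median of how far the bonds have come at its saddle points: this step's own class, 118 steps: -76.2 kcal/mol, 18%; 54 steps of the kind a ring closure of an alpha-diazoimine to a 1,2,3-triazole: -22.4 kcal/mol, 20%; 34 steps of the kind a [2+2] cycloreversion of a beta-lactam to an alkene and an isocyanate: +13.8 kcal/mol, 66%. In this step's class the bonds have come within 2 points of the class's median in eight of ten or more of the steps: so much to allow for on a next step of the class; less far the more downhill that next step is.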